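`CC(C)/[CH:9]=[S+:8]/[O-:1].CC(C)O[CH:7]=[CH2:6]`

The first molecule, `CC(C)/[CH:9]=[S+:8]/[O-:1]`, carries an isopropyl group on C9, and O1 sits on S8. The second is an alkene with a bare methylene end at C6 and the varied group on C7: an isopropoxy group in `[CH2:6]=[CH:7]OC(C)C`, a cyclobutyl group in `[CH2:6]=[CH:7]C1CCC1`. C9-C6 forms and O1-C7 forms, and a ring of five atoms closes. C9-S8 drops to a single bond, and C6-C7 drops to a single bond. The varied group stands on an atom that gains a bond. The isopropoxy group reaches C7 through its oxygen, the cyclobutyl group through a ring carbon.

What should this change do? The forecaster reasoned that the alkene would be the nucleophile, with C6 reaching for C9. It expected the isopropoxy group to act as a strong donor through its lone pair and to stabilise the positive charge building on C7. The forecaster judged the cyclobutyl group to be a mere alkyl substituent with nothing special to offer the forming bonds. The forecaster expected the lower barrier for the isopropoxy member and also guessed the size of the gap.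

The level is ωB97M-V/def2-TZVP//B3LYP-D3(BJ)/def2-SVP in the gas phase and the energies are given in electronic energy, unless something else is named; a barrier is counted from the separated molecules. First, the order of the two members. The blind forecast that the isopropoxy member would have the lower barrier holds: the barrier in electronic energy above the separated molecules at ωB97M-V/def2-TZVP//B3LYP-D3(BJ)/def2-SVP in the gas phase for the isopropoxy member, 12.7 kcal/mol, is lower than that for the cyclobutyl member, 17.7 kcal/mol. The blind forecast of 4.0 kcal/mol for the gap by which the isopropoxy member would lie below the other, both barriers taken in electronic energy above the separated molecules at ωB97M-V/def2-TZVP//B3LYP-D3(BJ)/def2-SVP in the gas phase, came out 1.0 kcal/mol too small, which counts as a hit. With the isopropoxy group on C7 in place of the cyclobutyl group, the barrier in electronic energy above the separated molecules at ωB97M-V/def2-TZVP//B3LYP-D3(BJ)/def2-SVP in the gas phase of the isopropoxy member lies 5.0 kcal/mol below that of the cyclobutyl member.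

What do the transition states look like at the changed atom? The group stands on C7. The next bond to ask about is O1-C7. O1-C7 at the transition state of the cyclobutyl member, 2.30 Å, is shorter than that bond at the transition state of the isopropoxy member, 2.48 Å.

What of the other new bond, at the methylene end? C9-C6 at the transition state of the isopropoxy member, 2.12 Å, is shorter than that bond at the transition state of the cyclobutyl member, 2.18 Å.

How far have the forming bonds come? The bond orders are of Wiberg's kind, in the IAO basis, at B3LYP-D3(BJ)/def2-SVP. The mean share of their change in bond order that the two forming bonds have made at the transition state of the cyclobutyl member, 33%, and that at the transition state of the isopropoxy member, 31%, are about the same.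

How evenly do the two of them change? The synchronicity at the transition state of the isopropoxy member, 0.62, is smaller than that at the transition state of the cyclobutyl member, 0.80. Within the one member, the two bonds compare directly: at the transition state of the isopropoxy member, O1-C7 is less advanced than C9-C6.

Where on the path do these saddle points stand? The transition state is early in both members.

Where does the step end? Both members arrive at a five-membered ring holding O1, S8, C9, C6 and C7. The reaction energy in electronic energy between the separate, relaxed molecules of the two sides at ωB97M-V/def2-TZVP//B3LYP-D3(BJ)/def2-SVP in the gas phase for the cyclobutyl member, -39.0 kcal/mol, is higher than that for the isopropoxy member, -40.7 kcal/mol.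

One further pair of barriers remains. The barrier in electronic energy above the separated molecules at B3LYP-D3(BJ)/def2-SVP in the gas phase for the cyclobutyl member, 6.7 kcal/mol, is higher than that for the isopropoxy member, 1.3 kcal/mol.

And the C9-C6 distance at the transition state: does it go along with the barrier?

In this pair the lower barrier in electronic energy above the separated molecules at ωB97M-V/def2-TZVP//B3LYP-D3(BJ)/def2-SVP in the gas phase goes with the shorter C9-C6 distance at the transition state.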